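`CC(C)/[CH:4]=[N+:6](/C)[CH2-:7].Cl[C:10]#[CH:2]>>CC(C)[C@@H:4]1[N:6](C)[CH2:7][CH:2]=[C:10]1Cl`

`C/[N+:6]([CH2-:7])=[CH:4]/[C:5](C)=[O:1].Cl[C:10]#[CH:2]>>C[N:6]1[CH2:7][CH:2]=[C:10](Cl)[C@@H:4]1[C:5](C)=[O:1]`

The pair shown is made of two reactions of a single class: from left to right as drawn, a 1,3-dipolar cycloaddition of an azomethine ylide to an alkyne each time.

The single change between the two structures is the group on C4: an isopropyl group in the isopropyl member, an acetyl group in the acetyl member. On the left-hand side of each reaction stand two molecules. One is the azomethine ylide, with a double bond C4-N6, a positive formal charge on N6, and a negatively charged methylene carbon, C7, bonded to N6. The other is the alkyne, with a triple bond C10-C2, chlorine on C10 and hydrogen on C2. On the right-hand side of each stands one neutral molecule, built on a five-membered ring of N6, C4, C10, C2 and C7. The ring holds two bonds absent from the left-hand side: C4-C10 and C7-C2 form. C4-N6 drops to a single bond, C10-C2 is a double bond on the right-hand side, and the formal charges on N6 and C7 are gone. No bonded pair of atoms is parted. The changed group is bonded directly to C4, an atom whose bonds change, on both sides: on the left-hand side C4 carries the double bond to N6, and on the right-hand side C4 is the ring carbon between N6 and C10. In the acetyl member the carbonyl carbon C5, bearing O1, is the atom attached to C4.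

The structures of reactants and products were optimised once, at B3LYP-D3(BJ)/def2-SVP, and both levels use them; right-hand side less left-hand side, taken between the separate, relaxed molecules of the two sides: that is either member's reaction energy; which member has the lower, that is the more negative, reaction energy is said only for differences above 1.0 kcal/mol; neither the kind of energy nor the medium changes: each number is an electronic reaction energy in the gas phase.

At B3LYP/def2-SVP the isopropyl member shows a reaction energy of -86.1 kcal/mol, the acetyl member one of -66.4 kcal/mol; the two differ by 19.7 kcal/mol, with the isopropyl member the lower.

Taken at B3LYP-D3(BJ)/def2-SVP, the reaction energy is -94.1 kcal/mol in the isopropyl member's case and -74.0 kcal/mol in the acetyl member's: the isopropyl member is lower in reaction energy by 20.1 kcal/mol.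

The acetyl member's reaction energy less the isopropyl member's equals the energy of an exchange on paper, in which the acetyl member's reaction runs forwards and the isopropyl member's backwards.

Putting B3LYP-D3(BJ)/def2-SVP in place of B3LYP/def2-SVP shifts the isopropyl member's reaction energy by -8.0 kcal/mol and the acetyl member's by -7.6 kcal/mol; the difference reads +19.7 kcal/mol at B3LYP/def2-SVP and +20.1 kcal/mol at B3LYP-D3(BJ)/def2-SVP and so changes by 0.4 kcal/mol.

Within the class (545 counted pairs from 374 reactions), 0.6 kcal/mol is the median size of a difference's change, 7.2 kcal/mol that of a reaction energy's shift; in eight pairs out of ten the change is 1.1 kcal/mol or less; a lower member can be named at B3LYP/def2-SVP in 483 pairs: at B3LYP-D3(BJ)/def2-SVP the same member is lower in 462, the other in none, and the call is too close in 21; this pair is part of that count.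

On a further pair from this class, the difference at B3LYP/def2-SVP is kept as the estimate at B3LYP-D3(BJ)/def2-SVP, with 1.1 kcal/mol either way covering eight cases out of ten; the lower member stays the lower in 462 of 483 pairs that can be ranked; single reaction energies are shifted at least twice as much, 7.2 kcal/mol against 0.6 kcal/mol in the median; the counts compare one setting with the other and give no verdict on either level.

For this pair the rule is off by 0.4 kcal/mol, a miss within the 1.1 kcal/mol that covers eight pairs in ten; the isopropyl member stays the lower member, at B3LYP/def2-SVP and at B3LYP-D3(BJ)/def2-SVP.

How often such an estimate holds was counted on some computed cases of the class; for further cases it may hold less often.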